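`C/[C:3](=[CH:4]/[C:5](C(F)(F)F)=[O:2])[O:7][C:8](=O)CC#N>>C[C:3](/[CH:4]=[C:5](/C(F)(F)F)[O:2][C:8](=O)CC#N)=[O:7]`

`CC(C)(C)[C:8](=O)[O:7]/[C:3](C)=[CH:4]\[C:5](C(F)(F)F)=[O:2]>>CC(C)(C)[C:8](=O)[O:2]/[C:5](C(F)(F)F)=[CH:4]\[C:3](C)=[O:7]`

Taken from left to right as drawn, each of the two reactions is a 1,5-shift of an acyl group between the two oxygens of an enol ester of a 1,3-dicarbonyl compound.

Both the cyanomethyl member and the tert-butyl member are built on the same chain of five atoms, running O7, C3, C4, C5, O2, with a methyl group on C3 and a trifluoromethyl group on C5. Each also has one acyl carbon, C8, attached to that chain at one of its two oxygen ends. On the left-hand side of each reaction, C8 is bonded to O7, O7 is the enol oxygen on C3, C3 and C4 are joined by a double bond, and C5 is a ketone carbon with O2 as its carbonyl oxygen. On the right-hand side, C8 is bonded to O2, O2 is the enol oxygen on C5, and C3 is a ketone carbon with O7 as its carbonyl oxygen.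

For both members, O2-C8 is the new bond and O7-C8 is lost. C3-O7 rises to a double bond, and C5-C4 rises to a double bond. O2-C5 drops to a single bond, and C4-C3 drops to a single bond.

The one group that differs stands on C8. In the cyanomethyl member it is a methylene carbon bearing a cyano group, with that methylene carbon between the cyano group and C8. In the tert-butyl member it is a carbon bearing three methyl groups. C8 is an atom whose bonds change, so on both sides of both reactions the changed group sits directly on such an atom.

Two reaction energies within 1.0 kcal/mol of each other are too close to call; otherwise the more negative one is named as the lower; structures are not part of the comparison: reactants and products are those of B3LYP-D3(BJ)/def2-SVP, and so are the harmonic frequencies; right-hand side less left-hand side, taken between the reactant and the product, each at its lowest located minimum: that is either member's reaction energy; only the kind of energy changes; level and medium stay B3LYP-D3(BJ)/def2-SVP and the gas phase; in the zero-point-corrected energy each molecule's electronic energy is raised by the zero-point energy of its harmonic vibrations. Taken in electronic energy, the reaction energy is 0.9 kcal/mol in the cyanomethyl member's case and -0.1 kcal/mol in the tert-butyl member's: a difference of 1.0 kcal/mol, too close to call. In the zero-point-corrected energy the cyanomethyl member shows a reaction energy of 0.8 kcal/mol, the tert-butyl member one of -0.3 kcal/mol; the difference comes to 1.1 kcal/mol, and the lower value belongs to the tert-butyl member. The difference, the tert-butyl member's reaction energy less the cyanomethyl member's, is what a formal exchange would cost or give: the tert-butyl member's reaction forwards together with the cyanomethyl member's backwards. The step from electronic energy to the zero-point-corrected energy changes the reaction energy of the cyanomethyl member by -0.1 kcal/mol and that of the tert-butyl member by -0.2 kcal/mol; the difference reads -1.0 kcal/mol in electronic energy and -1.1 kcal/mol in the zero-point-corrected energy and so changes by 0.1 kcal/mol. For this class the count runs over 294 pairs, which draw on 224 reactions: one reaction energy shifts by 0.3 kcal/mol and a pair's difference by 0.1 kcal/mol (median sizes); in eight pairs out of ten the difference changes by 0.3 kcal/mol at most; a lower member is named in electronic energy in 76 pairs; in the zero-point-corrected energy that member stays lower in 69, gives way in none, and the call is too close in 7; the pairs counted for the class include this pair. In the case of one more pair from this class, the difference in electronic energy serves as the estimate in the zero-point-corrected energy, to within 0.3 kcal/mol eight times out of ten; in 69 of the 76 ranked pairs the lower member stays the same; one reaction energy alone shifts by 0.3 kcal/mol in the median, at least double the 0.1 kcal/mol of a difference; what is measured is the change of the kind of energy, not the error of the harmonic treatment. Carried over unchanged, this pair's difference would be off by 0.1 kcal/mol, within the 0.3 kcal/mol allowed; no ranking can be given in electronic energy; in the zero-point-corrected energy the tert-butyl member is the lower.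

How often such an estimate holds was counted on some computed cases of the class; for further cases it may hold less often.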